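What has to be made and broken in `N#C[C:9]#[N+:5][O-:3].COC(=O)[C:1](NC(C)=O)=[CH2:2]>>COC(=O)[C@@:1]1(NC(C)=O)[O:3][N:5]=[C:9](C#N)[CH2:2]1`, and what becomes of its barrier between two kinds of calculation?

The step drawn here, read from left to right, is a 1,3-dipolar cycloaddition of a nitrile oxide to an alkene.

The bonds to be made are C9-C2 and O3-C1, and each joins an atom of one molecule to an atom of the other. As drawn, no bond between two atoms disappears altogether. Two multiple bonds give way instead: C9-N5 drops to a double bond, and C2-C1 drops to a single bond.

Now take the two molecules in turn. The nitrile oxide `N#C[C:9]#[N+:5][O-:3]` has a cyano group on C9, and C9 is triply bonded to N5. N5 carries a formal positive charge, and O3, bonded to N5, carries a formal negative charge, which leaves the molecule neutral overall.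

The alkene `[CH2:2]=[C:1](NC(C)=O)C(=O)OC` has a methylene end, C2, which bears two hydrogens. Its other end, C1, bears no hydrogen: an acetamido group is attached to it through nitrogen, and a methyl ester group through the carbonyl carbon.

The labels across the arrow pair the ends of the two molecules: C9 with the methylene end C2, and O3 with the substituted end C1. The product `COC(=O)[C@:1]1(NC(C)=O)[CH2:2][C:9](C#N)=[N:5][O:3]1` holds a new ring of five atoms: O3, N5, C9, C2 and C1. In it C9 bears the cyano group and C1 bears O3, the acetamido group and the methyl ester group, and the formal charges are gone. C1 is now a stereocentre, drawn as one mirror form.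

The geometries come from B3LYP-D3(BJ)/def2-SVP; the barriers, electronic energies in the gas phase, count from the separated molecules.

This step's barrier reads 11.0 kcal/mol at M06-2X/def2-TZVP and 8.4 kcal/mol at ωB97M-V/def2-TZVP, a move by -2.6 kcal/mol.

Among the 1,455 steps of its class computed alike the median move is -3.1 kcal/mol; between -3.7 kcal/mol and -2.2 kcal/mol lie eight of ten: this step lies inside that span.

Add the class's median to a barrier at M06-2X/def2-TZVP: in eight of ten or more of these steps the sum lay within 0.9 kcal/mol of the barrier at ωB97M-V/def2-TZVP; on a next step of the class allow for as much.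

This step's own sum, 7.9 kcal/mol, misses its barrier at ωB97M-V/def2-TZVP by 0.5 kcal/mol: within the allowance; taken as it is, the barrier at M06-2X/def2-TZVP misses that at ωB97M-V/def2-TZVP by 2.6 kcal/mol; this step is one of the 1,455 steps counted.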